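The question: for the reactant `CC(N)(C[CH:9](C)C)[C:1](O)=[O:2]`, what does each of its two rival channels do to the bonds, and how do their transition states and barriers compare?

The carboxyl carbon C1 carries two oxygens, one doubly bonded and one in a hydroxyl group, and it is bonded to a quaternary carbon that bears a methyl group and an amino group. A methylene group joins that quaternary carbon to C9. C9 bears two methyl groups and the hydrogen H9. The two reactions as drawn are `CC(N)(C[CH:9](C)C)[C:1](O)=[O:2]>>CC1(N)C[C:9](C)(C)[C:1]1(O)[OH:2]` for channel 1 and `CC(N)(C[CH:9](C)C)[C:1](=O)[OH:5]>>CC1(N)C[C:9](C)(C)[C:1]1=O.[OH2:5]` for channel 2.

In both channels C9-H9 breaks and C9-C1 forms. Each product holds a four-membered carbon ring. The channels part at the oxygen that receives H9. In channel 1, O2 is the doubly bonded oxygen: O2-H9 forms and C1-O2 drops to a single bond. Channel 1 gives one molecule, `C[C:9]1(C)CC(C)(N)[C:1]1(O)[OH:2]`, in which C1 carries two hydroxyl groups. In channel 2, O5 is the hydroxyl oxygen: O5-H9 forms and C1-O5 breaks. Channel 2 gives two molecules, `C[C:9]1(C)CC(C)(N)[C:1]1=O` and `O`, and C1 keeps its double bond to the other oxygen.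

The forecaster reasoned that channel 1 would sacrifice the carbonyl pi bond with nothing to compensate. The forecaster pictured H9 squeezed between two atoms forced close together there. The forecaster argued that channel 2 should keep its carbonyl and lose water as a good leaving group. It reasoned that C1 could carry developing positive character in that channel. The forecaster expected that this polar stabilisation and the kept carbonyl would give channel 2 the lower barrier. It guessed a size for the gap between the two barriers as well.

Barriers are counted from the reactant as the data set optimised it on its own; unless something else is named they are given in electronic energy, in the gas phase, at B3LYP-D3/TZVP. The energies are the RGD1 data set's own, at B3LYP-D3/TZVP; the set assigned each saddle point to its reaction with a trained classifier and reports no path followed from any of them at a DFT level; bond orders and charges are ours, at B3LYP-D3(BJ)/def2-SVP on the data set's geometries. The blind forecast that channel 2 would have the lower barrier holds: the barrier in electronic energy at B3LYP-D3/TZVP in the gas phase (above the reactant as the data set optimised it on its own) on channel 2, 83.5 kcal/mol, is lower than that on channel 1, 91.1 kcal/mol. On the size of the gap: the blind forecast of 7.0 kcal/mol for the gap by which channel 2 would lie below the other, both barriers taken in electronic energy at B3LYP-D3/TZVP in the gas phase (above the reactant as the data set optimised it on its own), came out 0.6 kcal/mol too small, which counts as a hit.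

Now the saddle points themselves, channel 1 first. In each channel the reacting atoms form a ring of four atoms. The saddle point of channel 1 shows lengths of 2.02 Å for C9-C1 and 1.24 Å for O2-H9 and 1.54 Å for C9-H9 at the transition state of channel 1. The saddle point of channel 2 shows lengths of 2.08 Å for C9-C1 and 1.24 Å for O5-H9 and 1.47 Å for C9-H9 and 1.92 Å for C1-O5 at the transition state of channel 2.

The bond orders are of Wiberg's kind, in the IAO basis, at B3LYP-D3(BJ)/def2-SVP on the data set's geometries. On how far each bond has come in channel 1: C9-C1 has made 43% of its change in bond order at the transition state of channel 1, O2-H9 has made 41% of its change in bond order, and C9-H9 has made 76% of its change in bond order. Channel 2 has its own shares: C9-C1 has made 35% of its change in bond order at the transition state of channel 2, O5-H9 has made 44% of its change in bond order, and C9-H9 has made 66% of its change in bond order. For the bond to O5, C1-O5 has made 65% of its change in bond order.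

Side by side inside channel 1: at the transition state of channel 1, C9-H9 is further along than C9-C1, and C9-H9 is further along than O2-H9 at the transition state of channel 1. For the two bonds that form there, C9-C1 and O2-H9 are about equally far along at the transition state of channel 1. Side by side inside channel 2: at the transition state of channel 2, C9-H9 is further along than C9-C1, and at the transition state of channel 2, C1-O5 is further along than C9-C1. For the two bonds that break there, C9-H9 and C1-O5 are about equally far along at the transition state of channel 2. Seen whole, the transition state is central in both channels.

Now the two barriers side by side. Channel 2 has the lower barrier of the two channels told here, and the barrier in electronic energy at B3LYP-D3/TZVP in the gas phase (above the reactant as the data set optimised it on its own) of channel 2 lies 7.6 kcal/mol below that of channel 1. The two sides of each reaction come next. The reaction energy in electronic energy at B3LYP-D3/TZVP in the gas phase (between the molecules of the two sides, each as the data set optimised it on its own) on channel 2, 32.2 kcal/mol, is higher than that on channel 1, 24.9 kcal/mol.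

What differs between the two saddle points? On the carbon-carbon bond, C9-C1 at the transition state of channel 2, 2.08 Å, is longer than that bond at the transition state of channel 1, 2.02 Å, and the share of its change in bond order that C9-C1 has made at the transition state of channel 1, 43%, is larger than that at the transition state of channel 2, 35%. On the bond to H9, C9-H9 at the transition state of channel 2, 1.47 Å, is shorter than that bond at the transition state of channel 1, 1.54 Å, and the share of its change in bond order that C9-H9 has made at the transition state of channel 1, 76%, is larger than that at the transition state of channel 2, 66%.

Does the C9-H9 distance at the transition state go along with the barrier in this pair?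

In this pair the lower barrier in electronic energy at B3LYP-D3/TZVP in the gas phase goes with the shorter C9-H9 distance at the transition state.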